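A: The forecaster could see the drawn reaction, `O=[C:9]1[CH2:6][C@@:4](C2CCC2)(C(F)(F)F)[O:5]1>>O=[C:9]=[CH2:6].FC(F)(F)[C:4](C1CCC1)=[O:5]`, along with the bonds that change, the level and the medium. It could see no number of the calculation, so every figure it named came from the structures alone.

B: What does the drawing hold?

A: The reactant `O=[C:9]1[CH2:6][C@@:4](C2CCC2)(C(F)(F)F)[O:5]1` is a four-membered ring. Its ring atoms are C9, C6, C4 and O5, in that order. C9 carries the carbonyl oxygen, C6 is a methylene carbon, and C4 bears a cyclobutyl group and a trifluoromethyl group.

B: What has to change?

A: Two ring bonds break, C6-C4 and O5-C9. C6-C9 rises to a double bond, and C4-O5 rises to a double bond. That leaves two molecules, the ketene `[CH2:6]=[C:9]=O` from C9 and C6, and the carbonyl compound `[O:5]=[C:4](C1CCC1)C(F)(F)F` from C4 and O5.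

A: As drawn, from left to right, this step is a [2+2] cycloreversion of a beta-lactone to a ketene and a carbonyl compound.

B: Start with the two breaking bonds. What did the forecaster make of them?

A: The forecaster reasoned that the heavily substituted C4 would give up C6 readily. It expected a long C6-C4 distance when the barrier is crossed. It thought O5-C9 would be the stronger and more polar bond. It expected that bond to stretch only moderately.

B: And the height of the barrier?

A: The forecaster reasoned that the barrier would have to pay for two bonds breaking in one step.

B: And the look of the transition state?

A: The forecaster argued that making a ketene would be costly. It concluded that the step should be uphill and that the transition state should be late.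

B: Now the calculation. How high does the path go?

A: The convention comes first: barriers are counted from the minimum at the reactant end of the path; unless something else is named they are given in electronic energy with zero-point energy, in the gas phase, at PBE0-D3(BJ)/def2-SVP//B3LYP-D3(BJ)/def2-SVP. The energy balance of the step is a 33.4 kcal/mol reaction energy in electronic energy with zero-point energy between the minima at the two ends of the path at PBE0-D3(BJ)/def2-SVP//B3LYP-D3(BJ)/def2-SVP in the gas phase. The climb comes out as a 59.3 kcal/mol barrier in electronic energy with zero-point energy above the minimum at the reactant end of the path at PBE0-D3(BJ)/def2-SVP//B3LYP-D3(BJ)/def2-SVP in the gas phase. The blind forecast of 44.0 kcal/mol for the barrier in electronic energy with zero-point energy above the minimum at the reactant end of the path at PBE0-D3(BJ)/def2-SVP//B3LYP-D3(BJ)/def2-SVP in the gas phase came out 15.3 kcal/mol too low.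

B: Take the carbon-carbon bond of the ring next. What does the geometry give?

A: The optimised structures have C6-C4 at 1.54 Å at the reactant end of the path and C6-C4 at 2.12 Å at the transition state. The forecast of 2.20 Å for C6-C4 came out 0.08 Å too long, which counts as a hit.

B: And the ring carbon-oxygen bond?

A: The same two structures have O5-C9 at 1.38 Å at the reactant end of the path and O5-C9 at 1.94 Å at the transition state. The forecast of 1.85 Å for O5-C9 came out 0.09 Å too short, which counts as a hit.

B: Lengths are one measure. What about the electrons?

A: One definition is needed here: by bond order is meant the Wiberg bond order in the IAO basis, by charge the IAO charge, at B3LYP-D3(BJ)/def2-SVP. At the substituted ring carbon the calculation has C4 with a charge of 0.18 e at the reactant end of the path and C4 with a charge of 0.31 e at the transition state. The ring oxygen next to it shows O5 with a charge of -0.37 e at the reactant end of the path and O5 with a charge of -0.48 e at the transition state.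

B: Where do the four changing bonds stand?

A: The two ring bonds that break show a C6-C4 bond order of 0.39 and an O5-C9 bond order of 0.32. Their two partners in the fragments show a C6-C9 bond order of 1.35 and a C4-O5 bond order of 1.37.

B: How does the path look as a whole?

A: The path has a single stage, and the step has a synchronicity of 0.93 at the transition state.

B: How far have the breaking bonds come?

A: C6-C4 has covered 60% of the way to its product bond order at the transition state, and O5-C9 has covered 69% of the way to its product bond order. On average the two breaking bonds stand at 64% of their change in bond order. The blind forecast that the transition state would be late holds: the transition state is late.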